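How far apart do two kinds of calculation put the barrier of `C[C:2](O)([C:9](N)=[CH2:5])[NH2:4]>>C[C:2]1(O)[CH2:5][C:9]1(N)[NH2:4]`, and what do I allow for on a next step of its class?

Two bonds have to be made, C2-C5 and C9-N4, one has to break, C2-N4, and C9-C5 drops to a single bond. In this step a carbon-carbon bond forms, a carbon-nitrogen bond forms, a carbon-nitrogen bond breaks and a carbon-carbon double bond becomes a single bond; the steps of its class, steps that start from one molecule, taken from two public data sets and computed anew, all share this pattern of bonds between the same elements. Membership goes by the changing bonds and by which of them share an atom, not by what else the molecule bears; the largest member has 10 non-hydrogen atoms.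

Take the reactant, then, atom by atom. It is an open chain of four carbons with no ring in it. At one end stands a methyl group on C2, and at the other stands the methylene end C5, joined by its double bond to C9. C2 is a saturated carbon with four neighbours: the methyl group, a hydroxyl group, the amino nitrogen N4 and C9. C9 has three neighbours: C2, C5 and an amino group of its own. The two amino groups therefore stand on neighbouring carbons. N4 carries two hydrogens, and C2 is its only carbon neighbour. C5 carries two hydrogens and no other group.

The product holds a new three-membered ring of C2, C5 and C9. C9 now bears two amino groups, N4 and the one it had from the start, while C2 bears the methyl and hydroxyl groups and no nitrogen.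

Gas phase, electronic energies, barriers from the minimum at the reactant end of the path; the geometries come from B3LYP-D3(BJ)/def2-SVP. The barrier of this step: 79.2 kcal/mol at M06-2X/def2-TZVP; 77.0 kcal/mol at ωB97M-V/def2-TZVP; the move, -2.2 kcal/mol. The class's own record, 182 steps computed alike: a median move of -1.1 kcal/mol, eight of ten from -2.2 kcal/mol to -0.2 kcal/mol: this step lies at the lower edge of that span. The barrier at M06-2X/def2-TZVP with the class's median added came within 1.1 kcal/mol of the barrier at ωB97M-V/def2-TZVP in eight of ten or more of these steps: allow for as much on a next step of the class. If nothing is added, this step's barrier at M06-2X/def2-TZVP is 2.2 kcal/mol off the one at ωB97M-V/def2-TZVP; adding the median gives 78.1 kcal/mol and leaves 1.1 kcal/mol: within the allowance. The 182 steps counted include this step.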